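Question: in the step `[CH:2]#[N+:7][CH2-:6].Fc1ccccc1[C:9]#[CH:8]>>Fc1ccccc1[C:9]1=[CH:8][CH2:6][N:7]=[CH:2]1`, which bonds change, what does the transition state look like, and how high is the barrier?

On the left, C2 carries one hydrogen and is triple-bonded to N7, and N7 is joined to the methylene end C6. N7 bears a formal positive charge and C6 a formal negative charge. In the other molecule, C8 carries one hydrogen and is triple-bonded to C9, and C9 carries a fluorophenyl ring with the fluorine on the ring carbon next to the point of attachment. As drawn, from left to right, this step is a 1,3-dipolar cycloaddition of a nitrile ylide to an alkyne. Partner A is `[CH:2]#[N+:7][CH2-:6]`, which bears C2, C6 and N7, and partner B is `[CH:8]#[C:9]c1ccccc1F`, which bears C8 and C9. Two bonds form, C2-C9 and C6-C8, and no bond breaks as drawn. Both new bonds join carbon atoms, and N7 stays in the chain between C2 and C6. The product holds a five-membered ring.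

The forecaster reasoned that the largest occupied-orbital coefficient of partner A would lie on C6, but was probably mistaken, since in a simple nitrile ylide that coefficient usually lies on the nitrile carbon, here C2. It expected the larger empty-orbital coefficient of partner B on C8. The forecaster concluded that the C6-C8 interaction would do the early work. It thought, on the same probably mistaken premise, that C2 would be the less nucleophilic end of partner A, and it judged C9 the less electrophilic alkyne carbon. On that reasoning, one would expect C6-C8 to be further along than C2-C9 at the transition state. The forecaster pictured C6-C8 as the shorter distance there and C2-C9 as the longer. The forecaster reasoned that the free-energy barrier would have to pay the entropic cost of uniting two molecules on top of the electronic barrier.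

The saddle point of the calculation has C2-C9 at 2.50 Å and C6-C8 at 2.41 Å at the transition state, and it shows a single imaginary frequency of 399i cm-1. Taking the first of these distances, the blind forecast of 2.58 Å for C2-C9 at the transition state was 0.08 Å too long, which counts as a hit. The forecast of 2.22 Å for C6-C8 was 0.19 Å too short. For the bonding at this point, the charges are IAO charges and the bond orders are of Wiberg's kind, in the IAO basis, at B3LYP-D3(BJ)/def2-SVP. How far have the two forming bonds come? C2-C9 stands at 17% of its change in bond order at the transition state, and C6-C8 stands at 22% of its change in bond order. The blind forecast that C6-C8 would be further along than C2-C9 at the transition state stays open: the calculation does not settle it. What remains of the bonds already in place? The optimised structure carries a C9-C8 bond order of 2.59 at the transition state and an N7-C6 bond order of 1.46. The two forming bonds have made 20% of their change in bond order on average, and this is an early transition state. The path runs in one stage.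

How high is the barrier? Barriers are counted from the separated molecules; unless something else is named they are given in free energy (low modes after Grimme, 1 atm), in the gas phase, at ωB97M-V/def2-TZVP//B3LYP-D3(BJ)/def2-SVP. The climb comes out as a barrier of 21.3 kcal/mol in free energy (low modes after Grimme, 1 atm) above the separated molecules at ωB97M-V/def2-TZVP//B3LYP-D3(BJ)/def2-SVP in the gas phase. On this height, the blind forecast of 15.0 kcal/mol for the barrier in free energy (low modes after Grimme, 1 atm) above the separated molecules at ωB97M-V/def2-TZVP//B3LYP-D3(BJ)/def2-SVP in the gas phase was 6.3 kcal/mol too low. What does it cost to bend each partner into shape, and what comes back from their contact? The 9.9 kcal/mol of electronic energy to distort partner A, the 6.8 kcal/mol of electronic energy to distort partner B and the electronic interaction energy of -10.9 kcal/mol between them add up to the barrier of 5.8 kcal/mol in electronic energy above the separated molecules at B3LYP-D3(BJ)/def2-SVP in the gas phase. Where does the step end? The calculation places the product at a -76.3 kcal/mol reaction energy in free energy (low modes after Grimme, 1 atm) between the separate, relaxed molecules of the two sides at ωB97M-V/def2-TZVP//B3LYP-D3(BJ)/def2-SVP in the gas phase.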